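When this lactone loses carbon dioxide, what happens to its bonds, and how high is the barrier on the way to each alkene?

Let us take it slowly and begin with the drawing. The reactant is `CCC(=O)[C:4]1=[CH:6][CH2:1][C:2](=O)[O:5][C@H:3]1C`, a six-membered lactone. C2 is the lactone carbonyl carbon. It is bonded to C1, a methylene group, on one side and to the ring oxygen O5 on the other. O5 is bonded to C3, which bears a methyl group and one hydrogen. C3 is bonded to C4, which carries the acyl group, a ketone carbonyl with an ethyl group on it. C4 is joined by the ring double bond to C6, and C6 is bonded to C1, which completes the ring.

Now the bonds. C2, O5 and the carbonyl oxygen on C2 must leave as one unit, so two bonds break, C1-C2 and C3-O5. Around the ring the rest adjusts: C1-C6 rises to a double bond, C4-C3 rises to a double bond, C6-C4 drops to a single bond, and O5-C2 gains double-bond character. C6 and C1 end up as a vinyl arm on C4, and C3 with its methyl group forms the other alkene carbon pair with C4.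

Where, then, is the fork? Both paths carry out this one list of bond changes. The reactants `CCC(=O)[C:4]1=[CH:6][CH2:1][C:2](=O)[O:5][C@H:3]1C` and `CCC(=O)[C:4]1=[CH:6][CH2:1][C:2](=O)[O:5][C@@H:3]1C` are mirror images that differ only in the hand of C3, but either enantiomer can take either path, and the paths go by the name of the alkene they leave behind. The E-alkene path ends in `[CH2:1]=[CH:6]/[C:4](=[CH:3]\C)C(=O)CC`, and the Z-alkene path ends in `[CH2:1]=[CH:6]/[C:4](=[CH:3]/C)C(=O)CC`. In the Z-alkene the methyl group on C3 stands cis to the acyl group on C4. In the E-alkene it stands cis to the vinyl arm.

What should that methyl group do to the two paths? Working from the drawings, the forecaster reasoned that the two transition states would differ in what stands beside it. It expected that the surroundings of the new double bond would already feel the pressures of the product. On the Z-alkene path the methyl group would press against the acyl group, and that contact should either twist the acyl group out of conjugation or squeeze the angles at C3 and C4. On the E-alkene path the methyl group would meet the slimmer vinyl arm, and the acyl group should stay planar. The forecaster expected that the E-alkene transition state would lie below the Z-alkene one by the size of one methyl-to-acyl contact.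

Now the energies. The level is ωB97M-V/def2-TZVP//B3LYP-D3(BJ)/def2-SVP in the gas phase and the energies are given in electronic energy, unless something else is named; a barrier is counted from the reactant at its lowest located minimum. The blind forecast that the E-alkene path would have the lower barrier does not hold: the barrier in electronic energy above the reactant at its lowest located minimum at ωB97M-V/def2-TZVP//B3LYP-D3(BJ)/def2-SVP in the gas phase on the Z-alkene path, 44.1 kcal/mol, is lower than that on the E-alkene path, 49.4 kcal/mol. The blind forecast of 1.5 kcal/mol for the gap by which the E-alkene path would lie below the other, both barriers taken in electronic energy above the reactant at its lowest located minimum at ωB97M-V/def2-TZVP//B3LYP-D3(BJ)/def2-SVP in the gas phase, came out 6.8 kcal/mol too large.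

Back at the fork in this lactone, the barrier in electronic energy above the reactant at its lowest located minimum at ωB97M-V/def2-TZVP//B3LYP-D3(BJ)/def2-SVP in the gas phase of the E-alkene path lies 5.3 kcal/mol above that of the Z-alkene path, and the Z-alkene path is favoured over the E-alkene path, of the paths computed.

How do the two transition states look from the inside? By bond order is meant the Wiberg bond order in the IAO basis, by charge the IAO charge, at B3LYP-D3(BJ)/def2-SVP. The transition state is central in both paths. Which of the two breaking bonds has come further on each path? At the E-alkene transition state, C3-O5 is further along than C1-C2. Turning to the other path, at the Z-alkene transition state, C1-C2 is less advanced than C3-O5.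

And how do the two paths compare in the extent of these changes and in the charges on the reacting atoms? The two paths are about the same in the share of its change in bond order that C1-C2 has made, the share of its change in bond order that C3-O5 has made, the charge on C1, the charge on C3, the charge on O5 and the charge on C2, all at the transition state.

Now the products, a diene and carbon dioxide on each path. The reaction energy in electronic energy between the separate, relaxed molecules of the two sides at ωB97M-V/def2-TZVP//B3LYP-D3(BJ)/def2-SVP in the gas phase on the E-alkene path, 7.3 kcal/mol, is lower than that on the Z-alkene path, 8.9 kcal/mol.

Finally, the barrier in electronic energy above the reactant at its lowest located minimum at B3LYP-D3(BJ)/def2-SVP in the gas phase on the E-alkene path, 43.4 kcal/mol, is higher than that on the Z-alkene path, 38.5 kcal/mol.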